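Look at the step as drawn, `N[C:4](O)=[O:6].C[NH:1][CH:3](C)C>>C[NH:1][C@:4](N)(O)[O:6][CH:3](C)C`, and start with the neighbours of the reacting atoms. What sits on C4? An amino group, a hydroxyl group and O6, which is joined to it by a double bond. What sits on N1? A methyl group, one hydrogen and C3, and C3 in turn carries two methyl groups, so it is the attachment point of an isopropyl group.

Now look at the other side of the arrow. In the product, C4 holds N1, the amino group, the hydroxyl group and O6, and O6 carries the isopropyl group. Which bonds change, then? N1-C4 forms, C3-O6 forms, C3-N1 breaks, and C4-O6 drops to a single bond. At the saddle point the reacting atoms form a ring of four atoms.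

The saddle point and the minima on both sides were optimised at B3LYP-D3(BJ)/def2-SVP, and every other level you meet here is a single point on those geometries. That leaves two open questions for you. How high does the saddle point stand? And how far does that number differ from level to level?

What follows is electronic energy at B3LYP-D3(BJ)/def2-SVP in the gas phase wherever nothing else is named, with each barrier counted from the separated molecules. For this saddle point the calculation finds a barrier of 72.1 kcal/mol in electronic energy above the separated molecules at B3LYP-D3(BJ)/def2-SVP in the gas phase.

Now keep the basis set and look at the next level. What comes out? On those same geometries you now get a barrier of 78.6 kcal/mol in electronic energy above the separated molecules at B3LYP/def2-SVP//B3LYP-D3(BJ)/def2-SVP in the gas phase. Going from B3LYP-D3(BJ)/def2-SVP to B3LYP/def2-SVP//B3LYP-D3(BJ)/def2-SVP, in electronic energy in the gas phase, raises the barrier, counted from the separated molecules, by 6.5 kcal/mol.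

Next you change functional and basis set in one move. What do you get this time? Here you have a barrier of 79.5 kcal/mol in electronic energy above the separated molecules at M06-2X/def2-TZVP//B3LYP-D3(BJ)/def2-SVP in the gas phase. Going from B3LYP-D3(BJ)/def2-SVP to M06-2X/def2-TZVP//B3LYP-D3(BJ)/def2-SVP, in electronic energy in the gas phase, raises the barrier, counted from the separated molecules, by 7.3 kcal/mol.

Keep that basis set and change the functional once again. What remains is the last level, and on the same geometries it yields a barrier of 76.7 kcal/mol in electronic energy above the separated molecules at ωB97M-V/def2-TZVP//B3LYP-D3(BJ)/def2-SVP in the gas phase. Going from B3LYP-D3(BJ)/def2-SVP to ωB97M-V/def2-TZVP//B3LYP-D3(BJ)/def2-SVP, in electronic energy in the gas phase, raises the barrier, counted from the separated molecules, by 4.6 kcal/mol.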